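`C[SiH:6](C)[O:5]/[CH:2]=[CH:8]\[CH:1]=[N:9]\c1ccccc1F`

Si6 sits on O5 with two methyl groups and a hydrogen of its own, and N9 bears a fluorophenyl group, in the step as drawn: `C[SiH:6](C)[O:5]/[CH:2]=[CH:8]\[CH:1]=[N:9]\c1ccccc1F>>C[SiH:6](C)[N:9](c1ccccc1F)/[CH:1]=[CH:8]\[CH:2]=[O:5]`. As drawn, from left to right, this step is a 1,5-shift of a silyl group from oxygen to nitrogen. The fluorine stands on the ring carbon next to the one bonded to N9. Neither side has a formal charge. The left side is one molecule, a silyl enol ether and an imine in a single chain: O5 is the ether oxygen on C2, the C8-C2 double bond carries O5 and C1 cis, and the N9-C1 double bond has the aryl group trans to C8. Three carbons, C2, C8 and C1, link O5 to N9, and each of them carries one hydrogen. The right side is one molecule as well, an isomer of the left: N9 is now the tertiary nitrogen of a silylated enamine, and C2 is the carbon of an aldehyde. The C1-C8 double bond carries N9 and C2 cis. The one new bond on the product side is N9-Si6, and the one gone is O5-Si6. Along the chain, N9-C1 drops to a single bond, C1-C8 rises to a double bond, C8-C2 drops to a single bond and C2-O5 rises to a double bond. For both reaction energies the reactant side's energy is taken off the product side's: a difference between the reactant and the product, each at its lowest located minimum; the geometries, the harmonic frequencies and the energies all come from one level, B3LYP-D3(BJ)/def2-SVP in the gas phase; in this class one molecule becomes another. This step has an electronic reaction energy of 2.1 kcal/mol; with zero-point energy it stands at 2.4 kcal/mol: a correction of +0.3 kcal/mol. Every vibration keeps some energy even at absolute zero, its zero-point energy; the number of molecules stays the same, so no free motion is traded for vibration: the correction comes from vibrations that have grown stiffer or softer. For the 14,077 computed steps of whatever class in which one molecule becomes another, the largest with 26 non-hydrogen atoms, the corrections centre on a median of 0.0 kcal/mol, with four in five between -0.9 kcal/mol and +1.8 kcal/mol; for a step whose class is not counted, that gives: the electronic reaction energy as it stands, margin 1.8 kcal/mol. Set apart as this class, 66 counted steps show a median correction of +0.7 kcal/mol, with +0.3 kcal/mol to +1.0 kcal/mol for four in five; this step's own correction lies at the lower end of that range. With the class known, add 0.7 kcal/mol to a further step's electronic reaction energy to get the one with zero-point energy, with a margin of 0.4 kcal/mol, as far as that range reaches from the median; the margins told here describe the correction's spread, not the reaction energy's accuracy. Here the rule by the count of molecules leaves 2.1 kcal/mol as it stands, and the calculation gives 2.4 kcal/mol: a gap of 0.3 kcal/mol, inside that rule's margin of 1.8 kcal/mol. By the class's median, 2.1 kcal/mol plus 0.7 kcal/mol, the estimate for this step is 2.8 kcal/mol: a gap of 0.4 kcal/mol to the computed 2.4 kcal/mol, inside the class's margin of 0.4 kcal/mol; of the two the rule by the count of molecules lands nearer.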